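Two dienes, `[CH2:6]=[CH:2]/[CH:5]=[CH:8]/F` and `[CH2:6]=[CH:2]/[CH:5]=[CH:8]/C`, each add to the same dienophile, `[CH2:4]=[C:9](Br)C=O`. The diene chain runs C8, C5, C2, C6, and the two dienes differ only in the group on C8: a fluorine atom in the fluoro member, a methyl group in the methyl member. In the dienophile, C9 carries the bromine and the aldehyde group, while C4 is an unsubstituted methylene end. Two bonds form in the same step, C6-C4 and C8-C9, and a ring of six atoms closes. C2-C5 rises to a double bond, while C6-C2, C5-C8 and C4-C9 each drop to a single bond. The varied group thus sits directly on an atom that gains a bond.

The forecaster reasoned that the aldehyde group and the bromine would make the dienophile strongly electron-poor, and that whatever raises the electron density of the diene should lower the barrier. The forecaster expected the methyl group on C8 to act as a weak donor and to raise the occupied pi level of the diene. The forecaster judged that fluorine would be ambiguous: its lone pairs would donate, but its strong inductive pull would lower the occupied levels of the diene. The net effect of fluorine should be roughly neutral or slightly deactivating. The greater size of the methyl group at C8 should count against it only weakly. The forecaster concluded that the electronic advantage of methyl would outweigh its size and would leave the methyl member with the lower barrier by a modest but clear margin.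

Barriers are counted from the separated molecules; unless something else is named they are given in electronic energy, in the gas phase, at ωB97M-V/def2-TZVP//B3LYP-D3(BJ)/def2-SVP. The blind forecast that the methyl member would have the lower barrier holds: the barrier in electronic energy above the separated molecules at ωB97M-V/def2-TZVP//B3LYP-D3(BJ)/def2-SVP in the gas phase for the methyl member, 13.8 kcal/mol, is lower than that for the fluoro member, 15.2 kcal/mol. On the size of the gap, the blind forecast of 1.5 kcal/mol for the gap by which the methyl member would lie below the other, both barriers taken in electronic energy above the separated molecules at ωB97M-V/def2-TZVP//B3LYP-D3(BJ)/def2-SVP in the gas phase, came out 0.1 kcal/mol too large, which counts as a hit. In the calculation, the barrier in electronic energy above the separated molecules at ωB97M-V/def2-TZVP//B3LYP-D3(BJ)/def2-SVP in the gas phase of the fluoro member lies 1.4 kcal/mol above that of the methyl member.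

The group stands on C8. The next bond to ask about is C8-C9, with C6-C4 beside it. In the optimised structure, C8-C9 at the transition state of the methyl member, 2.76 Å, is longer than C6-C4, 2.01 Å. At the transition state of the methyl member, C6-C4 is further along than C8-C9. For the fluoro member, C6-C4 at the transition state of the fluoro member, 2.01 Å, is shorter than C8-C9, 2.73 Å. C6-C4 is further along than C8-C9 at the transition state of the fluoro member. The bond orders are of Wiberg's kind, in the IAO basis, at B3LYP-D3(BJ)/def2-SVP. Across the pair, the two members are about the same in the C6-C4 distance, the C8-C9 distance, the share of its change in bond order that C6-C4 has made and the share of its change in bond order that C8-C9 has made, all at the transition state. As for the position on the path, the transition state is early in both members. At the end of the step, the reaction energy in electronic energy between the separate, relaxed molecules of the two sides at ωB97M-V/def2-TZVP//B3LYP-D3(BJ)/def2-SVP in the gas phase for the fluoro member, -48.2 kcal/mol, is lower than that for the methyl member, -46.8 kcal/mol. Last comes the level used for the geometries, where the barrier in electronic energy above the separated molecules at B3LYP-D3(BJ)/def2-SVP in the gas phase for the methyl member, 5.9 kcal/mol, is lower than that for the fluoro member, 7.1 kcal/mol.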